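The phenyl member is `C[C:8](c1ccccc1)=[N+:6]=[N-:3].N#C[C:4]#[CH:7]>>C[C@:8]1(c2ccccc2)[N:6]=[N:3][CH:7]=[C:4]1C#N`, and the acetyl member is `CC(=O)[C:8](C)=[N+:6]=[N-:3].N#C[C:4]#[CH:7]>>CC(=O)[C@@:8]1(C)[N:6]=[N:3][CH:7]=[C:4]1C#N`.

Read from left to right, both reactions drawn here are of one class: each is a 1,3-dipolar cycloaddition of a diazo compound to an alkyne.

One thing differs between the two structures: the group on C8 is a phenyl ring in the phenyl member and an acetyl group, attached through its carbonyl carbon, in the acetyl member. The rest carries across. Each diazo compound has the chain C8, N6, N3, drawn with double bonds C8-N6 and N6-N3, a plus charge on N6 and a minus charge on N3. C8 also bears a methyl group in both. The partner is the same alkyne in both: C4 and C7 joined by a triple bond, with a cyano group on C4 and a hydrogen on C7. Two bonds form, C8-C4 and N3-C7, and as drawn none breaks. C8-N6 drops to a single bond, and C4-C7 drops to a double bond. The changed group sits directly on C8, an atom that takes one of the new bonds, and its own bonds are drawn unchanged. Each product is a ring of five atoms, running C8, N6, N3, C7, C4. In that ring, C8 carries the methyl group and the phenyl or acetyl group, and C4 keeps the cyano group.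

A barrier means, for both members, the height above the separated molecules; the kind of energy and the level stay the same throughout: electronic energy, at B3LYP-D3(BJ)/def2-SVP; a gap is called only where it is larger than 1.0 kcal/mol; the geometries come from the gas phase for both media.

In the gas phase the calculation gives 5.8 kcal/mol for the phenyl member and 12.2 kcal/mol for the acetyl member; the gap is 6.4 kcal/mol, and the lower barrier is the phenyl member's.

For the phenyl member the barrier in a conductor-like polarizable continuum model of acetonitrile is 6.6 kcal/mol, for the acetyl member it is 13.5 kcal/mol, a gap of 6.9 kcal/mol with the phenyl member as the lower.

The phenyl member's barrier moves by +0.8 kcal/mol from the gas phase to the conductor-like model of acetonitrile, the acetyl member's by +1.3 kcal/mol; the acetyl member's barrier less the phenyl member's makes a gap of +6.4 kcal/mol before the change and of +6.9 kcal/mol after, a move of 0.5 kcal/mol.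

Over 326 counted pairs, made of 312 reactions of this class, barriers move by 1.5 kcal/mol in the median, gaps by 0.6 kcal/mol, each taken without its sign; in eight of ten pairs the gap moves by 1.4 kcal/mol at most; the order that is called in the gas phase, in 225 pairs, stands in the conductor-like model of acetonitrile in 203, is turned round in 1 and is too close to call in 21; this pair is among those counted.

For a further pair of this class, the gap in the conductor-like model of acetonitrile is estimated as the gap in the gas phase, plus or minus 1.4 kcal/mol in eight cases of ten; against a gap's 0.6 kcal/mol, a barrier's own median move is 1.5 kcal/mol: twice as much or more; these numbers are on the change of medium alone, not on how true the continuum model is.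

With 0.5 kcal/mol, the move of this pair's gap lies within the allowance of 1.4 kcal/mol; the order of the two holds, with the phenyl member the lower in the gas phase as in the conductor-like model of acetonitrile.

How often such an estimate holds was counted on some computed cases of the class; for further cases it may hold less often.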